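`[CH2:7]=[CH:3][CH:9]=[CH2:6].CC(=O)OC[CH:8]=[O:1]`

What does a methoxy group on C6, an end of the diene, do to the barrier and the transition state of the ring closure between a diene and an aldehyde?

The ring in which the bonds change holds six atoms: C7, C3, C9, C6, O1 and C8, in that sequence around the ring. The hydrogen member is drawn as `[CH2:7]=[CH:3][CH:9]=[CH2:6].CC(=O)OC[CH:8]=[O:1]>>CC(=O)OC[C@@H:8]1[CH2:7][CH:3]=[CH:9][CH2:6][O:1]1`. Two bonds form, C7-C8 and C6-O1, and the product has a six-membered ring with one oxygen in it and the acetoxymethyl chain on C8. C3-C9 rises to a double bond, C7-C3 and C9-C6 drop to single bonds, and C8-O1 drops to a single bond as well.

The methoxy member is drawn as `CO/[CH:6]=[CH:9]/[CH:3]=[CH2:7].CC(=O)OC[CH:8]=[O:1]>>CO[C@@H:6]1[CH:9]=[CH:3][CH2:7][C@H:8](COC(C)=O)[O:1]1`. Its diene differs in one group only: a methoxy group replaces a hydrogen on C6. The aldehyde is unchanged. C6 is itself a reacting atom, the carbon that takes the new bond to O1, and C7, the other end of the diene, lies three bonds away along the chain.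

The questions are these. How high is the barrier with the group in place? What happens at the carbon that bears the group, and at the other end of the diene? What charge sits on the reacting atoms? Where does the step end?

The barrier comes first. The level is ωB97M-V/def2-TZVP//B3LYP-D3(BJ)/def2-SVP in the gas phase, the energies are given in electronic energy and a barrier is counted from the separated molecules, unless something else is named. In the calculation, going from the hydrogen member to the methoxy member lowers the barrier in electronic energy above the separated molecules at ωB97M-V/def2-TZVP//B3LYP-D3(BJ)/def2-SVP in the gas phase by 7.4 kcal/mol, from 23.5 kcal/mol to 16.1 kcal/mol.

Now the two transition states. For what comes next, by bond order is meant the Wiberg bond order in the IAO basis, by charge the IAO charge, at B3LYP-D3(BJ)/def2-SVP. The methoxy group stands on C6. The bond to ask about next is the one that starts at that carbon, C6-O1. In the optimised structures, C6-O1 at the transition state of the methoxy member, 2.20 Å, is longer than that bond at the transition state of the hydrogen member, 2.06 Å. The partner bond lies at the unsubstituted end of the diene, and for it C7-C8 at the transition state of the methoxy member, 1.99 Å, is shorter than that bond at the transition state of the hydrogen member, 2.04 Å. Within the methoxy member, at the transition state of the methoxy member, C7-C8 is further along than C6-O1. Placed on the path, the transition state of the hydrogen member is central, and the transition state of the methoxy member is early.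

Next come the charges on the reacting atoms. At the substituted carbon, the charge on C6 at the transition state of the methoxy member, 0.20 e, is more positive than that at the transition state of the hydrogen member, -0.13 e. At the oxygen that bonds to it, the charge on O1 at the transition state of the hydrogen member, -0.45 e, is more positive than that at the transition state of the methoxy member, -0.53 e. On the aldehyde carbon, the charge on C8 at the transition state of the hydrogen member, 0.16 e, and that at the transition state of the methoxy member, 0.17 e, are about the same. The far end of the diene shows a charge of -0.29 e on C7 at the transition state of the hydrogen member and a charge of -0.31 e on C7 at the transition state of the methoxy member.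

Where does the step end? For the finished ring, the reaction energy in electronic energy between the separate, relaxed molecules of the two sides at ωB97M-V/def2-TZVP//B3LYP-D3(BJ)/def2-SVP in the gas phase for the hydrogen member, -27.8 kcal/mol, is higher than that for the methoxy member, -31.2 kcal/mol.

And the bond distances at the transition state, beside the barrier?

In this pair the lower barrier in electronic energy above the separated molecules at ωB97M-V/def2-TZVP//B3LYP-D3(BJ)/def2-SVP in the gas phase goes with the longer C6-O1 distance at the transition state.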